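Student: Which bonds change in this sulfur compound, and which two molecules come out of it?

Tutor: Start from the groups around the reacting atoms, as drawn here: `COCS(=O)(=O)[N:9]=[S@:3](C)[C:4](C)(C)[CH3:2]>>COCS(=O)(=O)[NH:9][S:3]C.C[C:4](C)=[CH2:2]`. As drawn, from left to right, this step is a syn elimination of a sulfilimine over five centres, the nitrogen taking the beta hydrogen, giving an alkene and a sulfenamide.

In the reactant, N9 bears a sulfonyl group, and the sulfur of that group carries a methoxymethyl group. S3 is doubly bonded to N9 and also carries a methyl group and C4, and it is drawn with a defined configuration. C4 bears two methyl groups and a third one, C2, which holds H2 among its three hydrogens.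

The product side has two molecules. In the sulfenamide, N9 is bonded to the sulfonyl group, to the former H2 and to S3, and S3 carries the methyl group. In the alkene, C4 still bears its two methyl groups and is joined to C2, now a methylene end.

H2 passes from C2 to N9: the C2-H2 bond breaks and the N9-H2 bond is new. The S3-C4 bond breaks as well. C2-C4 rises to a double bond. The link between nitrogen and sulfur, drawn double in the reactant, is drawn single in the sulfenamide.

The two levels differ in how the energy is computed, not in the structures: the geometries are those of B3LYP-D3(BJ)/def2-SVP; the energies are electronic, in the gas phase; each reaction energy is taken between the separate, relaxed molecules of the two sides. This step's reaction energy is 0.3 kcal/mol at B3LYP-D3(BJ)/def2-SVP and 5.7 kcal/mol at ωB97M-V/def2-TZVP, a shift of +5.4 kcal/mol. Among the 95 steps counted for this class, the same change of level shifts the reaction energy by +4.6 kcal/mol in the median, by +3.8 kcal/mol to +5.8 kcal/mol in eight of ten; this step, one of those counted, lies inside that span. For a further step of this class, add 4.6 kcal/mol to the value at B3LYP-D3(BJ)/def2-SVP, and the result estimates that step's reaction energy at ωB97M-V/def2-TZVP, usually to within 1.2 kcal/mol, as far as that span reaches from the median; what the margin covers is the shift's spread among the counted steps, not the error of either level. Applied to this step, the rule turns 0.3 kcal/mol into 4.9 kcal/mol (plus 4.6 kcal/mol), against 5.7 kcal/mol at ωB97M-V/def2-TZVP, 0.8 kcal/mol away, inside the margin; taken over unchanged, the value at B3LYP-D3(BJ)/def2-SVP would lie 5.4 kcal/mol from the one at ωB97M-V/def2-TZVP.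

How often such an estimate holds was counted on some computed cases of the class; for further cases it may hold less often.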